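The step is drawn as `CC[C:3]#[N+:6][CH2-:8].C/[CH:7]=[CH:1]\OC(F)(F)F>>CC[C:3]1=[N:6][CH2:8][C@H:1](OC(F)(F)F)[C@@H:7]1C`. An ethyl group sits on C3, which is joined to N6 by a triple bond. N6 carries a formal positive charge, and its neighbour C8 carries two hydrogens and a formal negative charge. On the other partner, C7 bears a methyl group and C1 bears the trifluoromethoxy group, with a double bond between them.

As drawn, from left to right, this step is a 1,3-dipolar cycloaddition of a nitrile ylide to an alkene.

Which bonds change? Two bonds form, C3-C7 and C8-C1, while C7-C1 drops to a single bond and C3-N6 drops to a double bond. The product is drawn with a five-membered ring.

What should these structures allow? The forecaster reasoned that the ylide would be very reactive. It expected C8 to be a strong nucleophile and C3 a strong electrophile, a polarity that is probably mistaken, since in such a nitrile ylide the nitrile carbon, C3, is usually the more nucleophilic end. The forecaster expected the internal, disubstituted alkene to raise the barrier a bit. It expected the trifluoromethoxy oxygen to donate less than a simple alkoxy group, which it thought would raise the barrier as well, though that link is probably mistaken, as nitrile ylides usually react faster with electron-poorer alkenes. The forecaster argued that two strong new carbon-carbon bonds would outweigh the alkene pi bond and a weak pi bond of the ylide. It expected a comfortable new ring and a negative reaction energy.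

How high is the saddle point? What follows is electronic energy at ωB97M-V/def2-TZVP on geometries from B3LYP-D3(BJ)/def2-SVP in the gas phase, with each barrier counted from the separated molecules, wherever nothing else is named. The calculation arrives at a barrier that comes to 7.4 kcal/mol above the separated molecules, in electronic energy at ωB97M-V/def2-TZVP//B3LYP-D3(BJ)/def2-SVP in the gas phase. The blind forecast of 7.0 kcal/mol for the barrier in electronic energy above the separated molecules at ωB97M-V/def2-TZVP//B3LYP-D3(BJ)/def2-SVP in the gas phase turned out 0.4 kcal/mol too low, which counts as a hit.

What happens to that barrier in other kinds of energy? Zero-point energy brings a barrier that comes to 8.3 kcal/mol above the separated molecules, in electronic energy with zero-point energy at ωB97M-V/def2-TZVP//B3LYP-D3(BJ)/def2-SVP in the gas phase. Enthalpy brings a barrier that comes to 8.0 kcal/mol above the separated molecules, in enthalpy at ωB97M-V/def2-TZVP//B3LYP-D3(BJ)/def2-SVP in the gas phase.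

The free energy of activation is the difference in free energy between the transition state and the reactants, and it is the quantity that enters the rate constant. The harmonic treatment yields a barrier that comes to 20.9 kcal/mol above the separated molecules, in free energy (harmonic, 1 atm) at ωB97M-V/def2-TZVP//B3LYP-D3(BJ)/def2-SVP in the gas phase. Treating the low modes after Grimme yields a barrier that comes to 21.8 kcal/mol above the separated molecules, in free energy (low modes after Grimme, 1 atm) at ωB97M-V/def2-TZVP//B3LYP-D3(BJ)/def2-SVP in the gas phase. A change of standard state gives a barrier that comes to 19.0 kcal/mol above the separated molecules, in free energy (harmonic, 1 M) at ωB97M-V/def2-TZVP//B3LYP-D3(BJ)/def2-SVP in the gas phase. With both changes in place, the figure is a barrier that comes to 19.9 kcal/mol above the separated molecules, in free energy (low modes after Grimme, 1 M) at ωB97M-V/def2-TZVP//B3LYP-D3(BJ)/def2-SVP in the gas phase.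

From where is the climb counted? Every figure up to here starts from the separated molecules. The two partners also form a complex. Starting from that complex, the calculation has a barrier that comes to 11.9 kcal/mol above the complex of the two partners, in electronic energy at ωB97M-V/def2-TZVP//B3LYP-D3(BJ)/def2-SVP in the gas phase. The same zero gives a barrier that comes to 13.7 kcal/mol above the complex of the two partners, in free energy (low modes after Grimme, 1 M) at ωB97M-V/def2-TZVP//B3LYP-D3(BJ)/def2-SVP in the gas phase. Counted from the complex of the two partners the barrier in electronic energy at B3LYP-D3(BJ)/def2-SVP in the gas phase is 6.6 kcal/mol higher than counted from the separated molecules. The depth of the complex is no sharp number here: in a double-zeta basis close partners borrow each other's basis functions, and that lowers both the complex and the transition state by a few kcal/mol against the separated molecules.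

Where does the step lead? The geometry calculation finds a reaction energy of -65.4 kcal/mol between the minima at the two ends of the path, in electronic energy at B3LYP-D3(BJ)/def2-SVP in the gas phase. The refined energies give a reaction energy of -74.2 kcal/mol between the minima at the two ends of the path, in electronic energy at ωB97M-V/def2-TZVP//B3LYP-D3(BJ)/def2-SVP in the gas phase. The isolated molecules show a reaction energy of -78.9 kcal/mol between the separate, relaxed molecules of the two sides, in electronic energy at ωB97M-V/def2-TZVP//B3LYP-D3(BJ)/def2-SVP in the gas phase. The blind forecast of -55.0 kcal/mol for the reaction energy in electronic energy between the separate, relaxed molecules of the two sides at ωB97M-V/def2-TZVP//B3LYP-D3(BJ)/def2-SVP in the gas phase turned out 23.9 kcal/mol too high.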